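What path does the reaction `C[C:1](=[CH2:4])[O:7][CH2:6][C:3]#[C:2]c1ccncc1>>C[C:1]([CH2:4][C:2](c1ccncc1)=[C:3]=[CH2:6])=[O:7]` take, and how high is its barrier?

The answer starts from the structures. C1 bears a methyl group, is doubly bonded to the methylene end C4 and is singly bonded to O7. O7 leads on to the methylene carbon C6, C6 sits on the alkyne carbon C3, and the far alkyne carbon C2 bears the pyridine ring. In the drawn product, C1 is a ketone carbon, C4 is a methylene group between C1 and C2, and C2, C3 and C6 make up an allene with the ring on C2. So C4-C2 forms and O7-C6 breaks, while C1-O7 rises to a double bond, C6-C3 rises to a double bond, C3-C2 drops to a double bond and C4-C1 drops to a single bond. As drawn, from left to right, this step is a propargyl Claisen-type [3,3]-sigmatropic rearrangement to an allene.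

The forecaster reasoned that the whole change would pass through one cyclic transition state, so it expected a single stage and no intermediate. The forecaster thought that the ring on C2 and the methyl group on C1 would each help the barrier a little, but it expected the bending of the alkyne at C2 to push the barrier up. The forecaster reasoned that O7-C6 would be the weaker and more polarized bond, so it expected O7-C6 to change before C4-C2. A clearly exothermic outcome and a loose ring should place the transition state centrally on the path.

Now to the calculation. The level is B3LYP-D3(BJ)/def2-SVP in the gas phase, the energies are given in electronic energy and a barrier is counted from the minimum at the reactant end of the path, unless something else is named. Further, by bond order is meant the Wiberg bond order in the IAO basis. The atoms to watch are C4 and C2 on the forming side, O7 and C6 on the breaking side. On these two pairs, once 4% of the stretch of the path in which the bonds change lies behind, the electronic energy at B3LYP-D3(BJ)/def2-SVP in the gas phase has come to 14.4 kcal/mol above the minimum at the reactant end of the path; C4-C2 measures 2.62 Å (bond order 0.05), O7-C6 measures 1.46 Å (0.89).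

Where does the transition state lie? The transition state comes at 42% of the stretch of the path in which the bonds change. The blind forecast that the transition state would be central does not hold: judged by how far the bond changes have come, the transition state is early.

How high is the barrier? The calculation gives a barrier of 29.7 kcal/mol at ωB97M-V/def2-TZVP//B3LYP-D3(BJ)/def2-SVP in the gas phase, in electronic energy, above the minimum at the reactant end of the path. For the path itself, the computed climb comes out as a barrier of 25.5 kcal/mol at B3LYP-D3(BJ)/def2-SVP in the gas phase, in electronic energy, above the minimum at the reactant end of the path. The blind forecast of 29.0 kcal/mol for the barrier in electronic energy above the minimum at the reactant end of the path at B3LYP-D3(BJ)/def2-SVP in the gas phase proved 3.5 kcal/mol too high.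

Do C4-C2 and O7-C6 change together or one after the other? At the transition state, O7-C6 and C4-C2 are about equally far along. Along the path, O7-C6 is half changed at 47% of the stretch of the path in which the bonds change, and C4-C2 is half changed at 51% of that stretch. The blind forecast that O7-C6 would change before C4-C2 along the path stays open: the calculation does not settle it.

Now the shape of the path. The forecast that the path would run in one stage holds: the path has a single stage.

Back at C4-C2 and O7-C6, once 50% of the stretch of the path in which the bonds change lies behind, the electronic energy at B3LYP-D3(BJ)/def2-SVP in the gas phase has come to 24.5 kcal/mol above the minimum at the reactant end of the path; C4-C2 measures 2.08 Å (bond order 0.48), O7-C6 measures 1.84 Å (0.43). From the point at 50% of that stretch the energy has 49.9 kcal/mol yet to fall to the minimum at the product end of the path. The step has a reaction energy of -25.4 kcal/mol at B3LYP-D3(BJ)/def2-SVP in the gas phase, in electronic energy, between the minima at the two ends of the path.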